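Notes to self on the ring closure of `CN=[C:7]=[N:1][C:4](C)=[C:5]=O` to `C/N=[c:7]1\[c:5](=O)[c:4](C)[n:1]1`.

Start from what is drawn. N1 is the hinge of the molecule. On one side it is doubly bonded to C7, and C7 carries a second double bond to a nitrogen that bears a methyl group. On the other side N1 is singly bonded to C4. C4 carries a methyl group and is doubly bonded to C5, and C5 in turn is doubly bonded to oxygen. The chain C7, N1, C4, C5 is open in the reactant. In the product C5-C7 is a new bond, so a ring closes. The ring of the drawn product has four members. The methylimino group and the oxygen remain outside it.

Now the expectation from the structures alone. The forecaster reasoned that a single bond is made and none is completely broken, so that the path should run in one stage through one transition state. It reasoned that the small ring with two double bonds outside it would lie above the open chain in energy. The forecaster argued that this should push the transition state toward the product side, so it expected a late one. The forecaster thought that closures of this kind within a chain would be accessible on heating, and it guessed the height of the climb from that.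

Conventions for everything below: barriers are counted from the minimum at the reactant end of the path; unless something else is named they are given in electronic energy, in the gas phase, at B3LYP-D3(BJ)/def2-SVP. Also, charges are IAO charges and bond orders are Wiberg bond orders in the IAO basis.

Walking along the path, the thing to watch is the gap between the two carbons at the ends of the chain. At the top of the profile, 24% into the stretch of the path in which the bonds change, the electronic energy at B3LYP-D3(BJ)/def2-SVP in the gas phase stands at 31.7 kcal/mol above the minimum at the reactant end of the path; C5-C7 is 2.14 Å long (bond order 0.35). As for the place of the saddle point, the transition state comes at 23% of the stretch of the path in which the bonds change. Concerning that position: the blind forecast that the transition state would be late does not hold: judged by how far the bond changes have come, the transition state is early.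

How high is the climb? The path's own level yields a barrier in electronic energy above the minimum at the reactant end of the path at B3LYP-D3(BJ)/def2-SVP in the gas phase that comes to 31.7 kcal/mol. A single-point check on the same geometries returns a barrier in electronic energy above the minimum at the reactant end of the path at ωB97M-V/def2-TZVP//B3LYP-D3(BJ)/def2-SVP in the gas phase that comes to 30.9 kcal/mol. The blind forecast of 25.0 kcal/mol for the barrier in electronic energy above the minimum at the reactant end of the path at B3LYP-D3(BJ)/def2-SVP in the gas phase was 6.7 kcal/mol too low.

Next, look at the same carbon-carbon contact near the product end, where the ring is all but finished. There, 97% into the stretch of the path in which the bonds change, the electronic energy at B3LYP-D3(BJ)/def2-SVP in the gas phase stands at 6.1 kcal/mol above the minimum at the reactant end of the path; C5-C7 is 1.61 Å long (bond order 0.84).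

What about the number of stages between these two points? On the shape of the profile, the blind forecast that the path would run in one stage holds: the path has a single stage.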